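We begin with what the forecaster could see, and what it could not. It had the two structures, the bonds that change, the level, the medium and the question; it had no number from the calculation. So let us put on the board what it had: `FC(F)(F)[C:3]#[N+:9][O-:4].COC[C:5]#[CH:7]>>COC[c:5]1[o:4][n:9][c:3](C(F)(F)F)[cH:7]1`. As drawn, from left to right, this step is a 1,3-dipolar cycloaddition of a nitrile oxide to an alkyne. Partner A is `[O-:4][N+:9]#[C:3]C(F)(F)F`, which bears C3, O4 and N9, and partner B is `[CH:7]#[C:5]COC`, which bears C5 and C7.

Let us read the drawing slowly. C3 carries the trifluoromethyl group and is triple-bonded to N9, and N9 carries O4, with a formal plus on N9 and a formal minus on O4. C5 carries the methoxymethyl group, and C7 is the terminal alkyne carbon with its hydrogen. Two bonds form, C3-C7 and O4-C5, so a five-membered ring closes, with the trifluoromethyl group on C3 and the methoxymethyl group on C5.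

Now the forecaster's reasoning. The forecaster reasoned that the trifluoromethyl group would pull down the frontier orbitals of partner A and make it a good electrophilic dipole. It judged the ether-bearing alkyne only mildly donating. The forecaster thought the stiff triple bond would hold the barrier up. It concluded that the barrier would still sit beneath that of an unsubstituted nitrile oxide. The forecaster pictured both forming bonds as long at the transition state. It expected O4-C5 to be the longer one, since the oxygen side should be the weaker side and should close later. The forecaster argued that so strongly exothermic a ring closure would put the transition state early.

Now we turn to the calculation. Unless the sentence names something else, read every energy as electronic energy at ωB97M-V/def2-TZVP on geometries from B3LYP-D3(BJ)/def2-SVP in the gas phase and every barrier as measured from the separated molecules. Across the whole step the calculation gives a -92.6 kcal/mol reaction energy at ωB97M-V/def2-TZVP//B3LYP-D3(BJ)/def2-SVP in the gas phase, in electronic energy, between the separate, relaxed molecules of the two sides. The climb itself comes out as a barrier of 11.1 kcal/mol at ωB97M-V/def2-TZVP//B3LYP-D3(BJ)/def2-SVP in the gas phase, in electronic energy, above the separated molecules. The blind forecast of 12.0 kcal/mol for the barrier in electronic energy above the separated molecules at ωB97M-V/def2-TZVP//B3LYP-D3(BJ)/def2-SVP in the gas phase proved 0.9 kcal/mol too high, which counts as a hit.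

On the board we now draw the two pairings of occupied and empty orbitals, and the gap from the HOMO of partner A to the LUMO of partner B at B3LYP-D3(BJ)/def2-SVP, 8.9 eV, is larger than the gap from the HOMO of partner B to the LUMO of partner A at B3LYP-D3(BJ)/def2-SVP, 6.3 eV.

Next comes the geometry of the saddle point. The optimised structure has C3-C7 measuring 2.20 Å at the transition state. The forecast of 2.25 Å for C3-C7 proved 0.05 Å too long, which counts as a hit. The other forming bond shows O4-C5 measuring 2.50 Å. The forecast of 2.50 Å for O4-C5 proved exactly right, which counts as a hit. For comparison, we write down C3-C7 measuring 1.42 Å at the product end of the path and O4-C5 measuring 1.35 Å.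

Now we look at the electrons. Bond orders are Wiberg bond orders in the IAO basis and charges are IAO charges, at B3LYP-D3(BJ)/def2-SVP. Returning to the saddle point, the forming bonds carry a C3-C7 bond order of 0.26 at the transition state and an O4-C5 bond order of 0.16. Among the bonds already present in the partners, the calculation has an N9-O4 bond order of 1.48, a C3-N9 bond order of 2.10 and a C7-C5 bond order of 2.62.

How far have the forming bonds come? C3-C7 has made 21% of its change in bond order, and O4-C5 has made 14% of its change in bond order. The two forming bonds have made 17% of their change in bond order on average. Along the path the bonds change in one stage. On the look of the transition state, the blind forecast that the transition state would be early holds: the transition state is early.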